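Around the reacting atoms in `c1cc[c:8]([O:7]/[CH:1]=[N:5]/c2ccoc2)cc1>>c1cc[c:8]([N:5](c2ccoc2)[CH:1]=[O:7])cc1`: a phenyl ring on O7, attached through its ring carbon C8; a single hydrogen on C1; a furan ring on N5. The furan is a five-membered ring with one oxygen, and its bond to the nitrogen starts at a ring carbon that has no bond to that ring oxygen. Neither ring carries a further substituent. The reactant is an open-chain molecule with its two rings joined through a three-atom link: O7 is singly bonded to C1, and C1 is doubly bonded to N5. N5 has just two neighbours here, C1 and the furan carbon. In this step the phenyl ring migrates from oxygen to nitrogen along that link, with C8 as the atom that changes partner: C8-N5 forms and C8-O7 breaks. O7-C1 rises to a double bond, and C1-N5 drops to a single bond. New in the product is a formamide unit: N5 now bears the phenyl ring beside the furan ring, and C1 carries O7 as its carbonyl oxygen.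

A card (a summary in numbers, counted over reactions of one class) of this reaction's class rests on 54 reactions that we have computed ourselves; each is, as drawn, a Chapman rearrangement; they all start from an imidate with an aromatic ring on its oxygen and a carbon group on its nitrogen. A barrier counts from the minimum at the reactant end of the path; all energies are electronic, at ωB97M-V/def2-TZVP//B3LYP-D3(BJ)/def2-SVP in the gas phase. The card's median barrier is 44.4 kcal/mol, and eight of ten of its barriers lie between 39.5 kcal/mol and 46.8 kcal/mol. For a member left out, the estimate by the others' median lies 2.8 kcal/mol from its calculated barrier on the mean; it comes within two kcal/mol for 39% of the members. This reaction's own estimate, made without it, is 44.3 kcal/mol. The barrier that the calculation finds for this reaction is 45.1 kcal/mol. This barrier lies inside the span in which eight of ten of the card's barriers lie. The estimate missed by 0.8 kcal/mol, too low; that is smaller than the card's mean error of 2.8 kcal/mol. At the saddle point, for C8-N5 eight of ten of the card's reactions have 1.80 Å to 1.93 Å, the card estimates 1.89 Å, and the calculation gives 1.91 Å; for C8-O7 eight of ten of the card's reactions have 1.68 Å to 1.82 Å, the card estimates 1.77 Å, and the calculation gives 1.81 Å.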